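Which bonds change in this step, and what does each reacting atom bear at its end? The ring of atoms in which the bonds change belongs to the saddle point of `NC1=C[CH:5]=[N:1]C1O>>NC1=C[C-:5]=[NH+:1]C1O`: it holds three atoms, C5, N1 and H5. The class of this step gathers steps that start from one molecule, drawn from two public data sets and recomputed at one level, in each of which, as here, a hydrogen-nitrogen bond forms and a carbon-hydrogen bond breaks. Membership goes by the changing bonds and by which of them share an atom, not by what else the molecule bears; the largest member has 9 non-hydrogen atoms. The reactant is a neutral molecule built on a five-membered ring of four carbon atoms and one nitrogen atom, N1. C5 is the ring carbon joined to N1 by a double bond, and it carries H5 as its one hydrogen. N1 bears no hydrogen; its other ring neighbour is a saturated carbon that carries a hydroxyl group and a hydrogen. On the far side of C5 stands a ring carbon with one hydrogen, double-bonded to the ring carbon that carries the amino group, and this amino carbon closes the ring to the hydroxyl carbon. C5 and N1 are direct neighbours, and H5 is the one atom that changes its partner: the new N1-H5 bond forms and C5-H5 breaks in the same step, within one molecule. In the product N1 bears the former H5 and a formal positive charge, and C5 bears only its two ring neighbours and a formal negative charge. The two barriers told here count from the minimum at the reactant end of the path; in this class one molecule passes through the saddle point; all at B3LYP-D3(BJ)/def2-SVP, geometries and harmonic frequencies too, as an ideal gas at 298.15 K and 1 atm. To the electronic barrier are added the changes in zero-point energy and thermal enthalpy and the entropy term, which is minus the temperature times the change in entropy. For this step the calculation gives 76.2 kcal/mol in electronic energy and 72.7 kcal/mol in free energy: its correction is -3.5 kcal/mol. -3.7 kcal/mol is the median correction over 197 of the class's steps, and -4.4 kcal/mol to -3.0 kcal/mol holds four in five of them; the step told here lies inside that range. On a further step of the class take 3.7 kcal/mol off the electronic barrier and keep a margin of 0.7 kcal/mol: that held in at least four of five counted steps. Here: 76.2 kcal/mol less 3.7 kcal/mol leaves 72.5 kcal/mol, against 72.7 kcal/mol computed: 0.2 kcal/mol apart, inside the margin.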